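`[CH:9]#[N+:2][CH2-:3].COC(=O)[CH:5]=[C:6](C)C`

Two bonds to make, C9-C6 and C3-C5, and none to break outright: `[CH:9]#[N+:2][CH2-:3].COC(=O)[CH:5]=[C:6](C)C>>COC(=O)[C@@H:5]1[CH2:3][N:2]=[CH:9][C:6]1(C)C`. The step drawn here, read from left to right, is a 1,3-dipolar cycloaddition of a nitrile ylide to an alkene. The ylide is a chain of three heavy atoms: C9 carries one hydrogen and is triply bonded to N2, N2 carries the formal plus charge, and C3 is a methylene end with the formal minus charge. The alkene partner is a methyl ester: C5 carries one hydrogen and the ester group, C6 carries two methyl groups, and the two carbons are joined by a double bond. Orientation to remember: C9 bonds to C6, the carbon with the two methyl groups, and C3 bonds to C5, the carbon with the ester group. The C6-C5 double bond drops to a single bond. Between C9 and N2 the drawing has a triple bond on the left and a double bond on the right. The product is one neutral molecule, a five-membered ring of one nitrogen and four carbons. Within the ring, C3 is bonded to N2 and C5, while C6 has four carbon neighbours: C9, C5 and the two methyl groups. C5 is drawn as a stereocentre with one defined configuration. Electronic energies in the gas phase are used throughout; each reaction energy is taken between the separate, relaxed molecules of the two sides; both levels are run on one set of geometries, from B3LYP-D3(BJ)/def2-SVP. For this step the calculation gives a reaction energy of -69.6 kcal/mol at M06-2X/def2-TZVP and of -73.3 kcal/mol at ωB97M-V/def2-TZVP: a shift of -3.7 kcal/mol. Over 262 counted steps of this class, the same change of level shifts the reaction energy by -3.8 kcal/mol in the median, by -4.3 kcal/mol to -3.4 kcal/mol in eight of ten; this step, one of those counted, lies inside that span. As to a further step of the class, the reaction energy at ωB97M-V/def2-TZVP is estimated as the one at M06-2X/def2-TZVP less 3.8 kcal/mol, give or take 0.5 kcal/mol, as far as that span reaches from the median; that margin is on the change of level alone. On this step: -69.6 kcal/mol less 3.8 kcal/mol gives -73.4 kcal/mol, against -73.3 kcal/mol at ωB97M-V/def2-TZVP, a gap of 0.1 kcal/mol, inside the margin.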